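Start with what sits around the reacting atoms in the drawing: `C/[C:1](=[CH:6]/[C:2](C(F)(F)F)=[O:5])[O:3][Si:9](C)(C)C>>C[C:1](/[CH:6]=[C:2](/C(F)(F)F)[O:5][Si:9](C)(C)C)=[O:3]`. As drawn, from left to right, this step is a 1,5-shift of a silyl group between the two oxygens of a silyl enol ether of a 1,3-dicarbonyl compound.

C1 carries a methyl group and, through O3, a trimethylsilyl group whose silicon is Si9. C1 is doubly bonded to C6, a carbon that bears one hydrogen. C6 is joined to C2, the carbonyl carbon of a ketone, with O5 as its oxygen and a trifluoromethyl group as its other substituent. The drawing puts O3 and C2 on the same side of the C6-C1 double bond. Read along the backbone, O3, C1, C6, C2 and O5 are five atoms in an open chain, with Si9 on one end and a carbonyl oxygen on the other.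

One bond forms and one breaks: O5-Si9 forms, and O3-Si9 breaks. Four further bonds change their order. C2-C6 rises to a double bond, and C1-O3 rises to a double bond. O5-C2 drops to a single bond, and C6-C1 drops to a single bond. The methyl group on C1, the trifluoromethyl group on C2 and the three methyl groups on Si9 keep their places.

In the product, the new carbon-carbon double bond joins C6 to C2, and C2 now bears the silyloxy oxygen O5 along with the trifluoromethyl group. C1 is now the carbonyl carbon of an acetyl group. As drawn, O5 and C1 stand on the same side of the new double bond.

Geometries from B3LYP-D3(BJ)/def2-SVP; on them electronic energies in the gas phase, barriers from the reactant at its lowest located minimum. +2.0 kcal/mol: by so much this step's barrier moves from B3LYP-D3(BJ)/def2-SVP, 11.5 kcal/mol, to B3LYP-D3(BJ)/def2-TZVP, 13.5 kcal/mol. Among the 49 steps of its class computed alike the median move is +0.8 kcal/mol; between +0.2 kcal/mol and +1.5 kcal/mol lie eight of ten: this step lies over the upper end of that span. Add the class's median to a barrier at B3LYP-D3(BJ)/def2-SVP: in eight of ten or more of these steps the sum lay within 0.7 kcal/mol of the barrier at B3LYP-D3(BJ)/def2-TZVP; on a next step of the class allow for as much. Held against this step: the sum, 12.3 kcal/mol, lies 1.2 kcal/mol from the barrier at B3LYP-D3(BJ)/def2-TZVP, 13.5 kcal/mol: outside the allowance.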